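`C[C@@H]1[C@@H](S(C)(=O)=O)[C@@:6]2(C)[N:5]=[N:9][C@@H:2]1[N:8]=[N:3]2>>C[C@@H]1[C@@H](S(C)(=O)=O)[C:6](C)=[N:5][N:9]=[CH:2]1.[N:8]#[N:3]`

`C[C@H]1[C@H](C=O)[C@:6]2(C)[N:5]=[N:9][C@H:2]1[N:8]=[N:3]2>>C[C@H]1[C@H](C=O)[C:6](C)=[N:5][N:9]=[CH:2]1.[N:8]#[N:3]`

Taken from left to right as drawn, each of the two reactions is a retro-Diels-Alder loss of dinitrogen from the bridged adduct of an azine and an alkene or allene.

One group separates the two structures: the methylsulfonyl member carries a methylsulfonyl group at the ring position where the formyl member carries a formyl group. On the left-hand side of each reaction stands a single bridged bicycle. Its two bridgehead carbons are C6, which bears a methyl group, and C2, which bears a hydrogen. Three bridges join them: N5 and N9, then N3 and N8, then two ring carbons. On the right-hand side stand two molecules: dinitrogen, made up of N3 and N8, and a six-membered ring of C6, N5, N9, C2 and the two ring carbons of the third bridge. C6-N3 breaks and N8-C2 breaks. C6-N5 rises to a double bond, C2-N9 rises to a double bond, and N3-N8 rises to a triple bond. N9-N5 drops to a single bond. On both sides of both reactions, the changed group stands on the ring carbon bonded to C6. That places it next to an atom whose bonds change, and on none of those atoms itself.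

One definition serves both members: right-hand side less left-hand side, taken between the separate, relaxed molecules of the two sides; the reaction energies compared come from the single level B3LYP-D3(BJ)/def2-SVP, for the gas phase; the same structures, optimised at B3LYP-D3(BJ)/def2-SVP, are used for both kinds of energy, and the harmonic frequencies come from that level; reaction energies are ranked with their signs, the more negative being the lower, and not ranked at 1.0 kcal/mol or less apart; in the free energies the temperature is 298.15 K and each molecule is an ideal gas at 1 atm; where one molecule becomes two, vibration is traded for the free motion of a further molecule, and the entropy so gained puts the reaction energy in free energy below the electronic one.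

In electronic energy the methylsulfonyl member shows a reaction energy of -34.4 kcal/mol, the formyl member one of -32.3 kcal/mol, so that the methylsulfonyl member lies 2.1 kcal/mol lower.

The methylsulfonyl member's reaction energy in free energy amounts to -49.9 kcal/mol, the formyl member's to -47.3 kcal/mol; the methylsulfonyl member's reaction energy is the lower of the two, by 2.6 kcal/mol.

The formyl member's reaction energy less the methylsulfonyl member's equals the energy of an exchange on paper, in which the formyl member's reaction runs forwards and the methylsulfonyl member's backwards.

The step from electronic energy to free energy changes the reaction energy of the methylsulfonyl member by -15.5 kcal/mol and that of the formyl member by -15.0 kcal/mol: the difference goes from +2.1 kcal/mol to +2.6 kcal/mol, a change of 0.5 kcal/mol.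

Within the class (416 counted pairs from 385 reactions), the median sizes are 15.3 kcal/mol for the shift of a reaction energy and 0.2 kcal/mol for the change of a difference; in eight pairs out of ten the change stays at 0.4 kcal/mol or less; of 191 pairs with a lower member in electronic energy, that member is still the lower in free energy in 174, the other one in none, and the call is too close in 17; this pair was itself counted for the class.

For one more pair from the class, the difference in electronic energy serves as the estimate in free energy, to within 0.4 kcal/mol eight times out of ten; the lower member stays the lower in 174 of 191 pairs that can be ranked; a difference changes by 0.2 kcal/mol in the median, a reaction energy on its own shifts by 15.3 kcal/mol: at least twice as much; the accuracy of the harmonic treatment is not what these counts test.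

This pair's own difference changes by 0.5 kcal/mol between the two settings, outside the rule's 0.4 kcal/mol; and the methylsulfonyl member keeps the lower reaction energy from electronic energy to free energy.

How often such an estimate holds was counted on some computed cases of the class; for further cases it may hold less often.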